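`c1ccc([C:3]#[N+:7][S-:5])cc1.Cl[C:4]#[CH:1]>>Cl[c:4]1[s:5][n:7][c:3](-c2ccccc2)[cH:1]1`

`Fc1ccccc1[C:3]#[N+:7][S-:5].Cl[C:4]#[CH:1]>>Fc1ccccc1-[c:3]1[n:7][s:5][c:4](Cl)[cH:1]1`

The pair shown is made of two reactions of a single class: each time, from left to right as drawn, a 1,3-dipolar cycloaddition of a nitrile sulfide to an alkyne.

One atom separates the two structures: where the phenyl member has hydrogen on a ring carbon next to the ring carbon bonded to C3, the 2-fluorophenyl member has fluorine. In each member the left-hand side holds two molecules. One is the nitrile sulfide, in which C3 is triply bonded to N7 and N7 is bonded to S5, with a positive formal charge on N7 and a negative one on S5. The other is the alkyne, with chlorine on C4 and hydrogen on C1. The right-hand side holds one molecule, a five-membered ring of C3, N7, S5, C4 and C1, and it carries no formal charges. Two bonds are new in both members: C3-C1 and S5-C4. The two triple bonds of the left-hand side, C3-N7 and C1-C4, are gone as triple bonds and stand as bonds of the ring on the right-hand side. On each side, the changed group, phenyl in one member and 2-fluorophenyl in the other, stands directly on C3, an atom whose bonds change. Its fluorine atom stands two carbon atoms away from C3.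

A reaction energy is, for both members, the difference between the separate, relaxed molecules of the two sides, left-hand side subtracted from right-hand side; reaction energies are ranked with their signs, the more negative being the lower, and not ranked at 1.0 kcal/mol or less apart; reactants and products keep the structures optimised at B3LYP-D3(BJ)/def2-SVP, where their harmonic frequencies are computed as well; only the kind of energy changes; level and medium stay B3LYP-D3(BJ)/def2-SVP and the gas phase; free energy is meant at 298.15 K, with each molecule as an ideal gas at 1 atm; two molecules end as one in both reactions: translation and rotation are given up for vibration, a loss of entropy that the free energy counts and the electronic energy does not.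

The phenyl member's reaction energy in electronic energy amounts to -83.9 kcal/mol, the 2-fluorophenyl member's to -85.2 kcal/mol: a difference of 1.3 kcal/mol, and the 2-fluorophenyl member lies lower.

In free energy the phenyl member shows a reaction energy of -68.4 kcal/mol, the 2-fluorophenyl member one of -69.3 kcal/mol; with a difference of 0.9 kcal/mol no lower member is named.

The 2-fluorophenyl member's reaction energy less the phenyl member's equals the energy of an exchange on paper, in which the 2-fluorophenyl member's reaction runs forwards and the phenyl member's backwards.

The step from electronic energy to free energy changes the reaction energy of the phenyl member by +15.5 kcal/mol and that of the 2-fluorophenyl member by +15.9 kcal/mol; the difference reads -1.3 kcal/mol in electronic energy and -0.9 kcal/mol in free energy and so changes by 0.4 kcal/mol.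

For this class the count runs over 434 pairs, which draw on 325 reactions: signs aside, the median is 17.2 kcal/mol for a reaction energy's shift and 0.4 kcal/mol for a difference's change, and 0.9 kcal/mol bounds the change in eight pairs out of ten; ranking is possible in electronic energy for 229 pairs: in free energy the ranking comes out the same in 205, opposite in none, too close to call in 24; this pair is one of the pairs counted for the class.

Given a further pair from this class, carry the difference in electronic energy over unchanged; eight times out of ten the difference in free energy lies within 0.9 kcal/mol of that; in 205 of the 229 ranked pairs the lower member stays the same; for a single reaction energy the median shift is 17.2 kcal/mol: at least twice a difference's 0.4 kcal/mol; the 0.9 kcal/mol reflects how the differences scatter, not how accurate the harmonic treatment is.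

The rule, applied to this pair, misses by 0.4 kcal/mol, within the 0.9 kcal/mol allowed; the 2-fluorophenyl member lies lower in electronic energy, while in free energy no lower member can be named.

How often such an estimate holds was counted on some computed cases of the class; for further cases it may hold less often.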